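Two small molecules, and two ways for them to join. One partner is `Fc1ccc([C:9]#[N+:3][CH2-:4])cc1`: a para-fluorinated benzene ring holds C9, C9 is triple-bonded to a positively charged N3, and N3 holds C4, a methylene end with a formal negative charge. The other partner is `c1coc(C[C:5]#[CH:1])n1`: a terminal triple bond between C1, which bears a hydrogen, and C5, which bears a methylene group leading on to a five-membered ring of carbon, nitrogen and oxygen.

The two outer atoms of the chain C9, N3, C4 each need a carbon of the triple bond, and there are two ways to pair them off. C9 and C5 are the two carbons that carry a substituent; C4 and C1 carry hydrogens alone. Two bonds form on either path, and each product holds a new five-membered ring with the former triple bonds, C1-C5 and C9-N3, each left as a double bond.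

The substituted carbon at substituted carbon path pairs C9 with C5 and C4 with C1, as in `Fc1ccc([C:9]#[N+:3][CH2-:4])cc1.c1coc(C[C:5]#[CH:1])n1>>Fc1ccc([C:9]2=[N:3][CH2:4][CH:1]=[C:5]2Cc2ncco2)cc1`. Going round its ring from C9 one meets C5, C1, C4 and N3, and the side chain stands right next to the aryl-bearing carbon, giving `Fc1ccc([C:9]2=[N:3][CH2:4][CH:1]=[C:5]2Cc2ncco2)cc1`. The substituted carbon at unsubstituted carbon path swaps the partners, pairing C9 with C1 and C4 with C5, as in `Fc1ccc([C:9]#[N+:3][CH2-:4])cc1.c1coc(C[C:5]#[CH:1])n1>>Fc1ccc([C:9]2=[N:3][CH2:4][C:5](Cc3ncco3)=[CH:1]2)cc1`. Round that ring from C9 one meets C1, C5, C4 and N3, and C1 now stands between the aryl-bearing carbon and the side chain, giving `Fc1ccc(C2=NCC(Cc3ncco3)=C2)cc1`.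

For anyone planning this ring, that is the practical difference: same atoms, same ring size, a different address for the side chain. So the open questions are these. How far have the new bonds come when each path reaches its transition state? Does one bond of a pair run ahead of its partner? How high is each barrier from the same starting point? And what, beyond the height, separates the two transition states?

How far a bond has come is judged here from its order, and the bond orders are of Wiberg's kind, in the IAO basis, at B3LYP-D3(BJ)/def2-SVP. Take the pairing of C9 with C5 and C4 with C1 now. C9-C5 has made 18% of its change in bond order at the transition state of the substituted carbon at substituted carbon path, and C4-C1 has made 22% of its change in bond order. Is either bond running away from its partner? At the transition state of the substituted carbon at substituted carbon path, C4-C1 and C9-C5 are about equally far along. And the pair as a whole? On average the two forming bonds stand at 20% of their change in bond order at the transition state of the substituted carbon at substituted carbon path.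

Now the swapped pairing, C9 with C1 and C4 with C5, at its own transition state. C9-C1 has made 19% of its change in bond order at the transition state of the substituted carbon at unsubstituted carbon path, and C4-C5 has made 19% of its change in bond order. The question of balance gets its own answer here: at the transition state of the substituted carbon at unsubstituted carbon path, C4-C5 and C9-C1 are about equally far along. And the pair as a whole? On average the two forming bonds stand at 19% of their change in bond order at the transition state of the substituted carbon at unsubstituted carbon path. Where do these saddle points stand on the road from the separate molecules to the ring? The transition state is early in both paths.

That leaves the height of the pass. The level is ωB97M-V/def2-TZVP//B3LYP-D3(BJ)/def2-SVP in the gas phase and the energies are given in electronic energy, unless something else is named; a barrier is counted from the separated molecules. Turning to the barriers, from the substituted carbon at substituted carbon path to the substituted carbon at unsubstituted carbon path the barrier in electronic energy above the separated molecules at ωB97M-V/def2-TZVP//B3LYP-D3(BJ)/def2-SVP in the gas phase goes up by 2.4 kcal/mol, from 5.5 kcal/mol to 7.9 kcal/mol. On that gap, the substituted carbon at substituted carbon path is favoured over the substituted carbon at unsubstituted carbon path, of the paths computed.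

A chemist then asks what differs at the transition states themselves. Do the new bonds stand at different stages on the two paths? The mean share of their change in bond order that the two forming bonds have made at the transition state of the substituted carbon at substituted carbon path, 20%, and that at the transition state of the substituted carbon at unsubstituted carbon path, 19%, are about the same. Does either pair grow less evenly than the other? The synchronicity at the transition state of the substituted carbon at substituted carbon path, 0.92, is smaller than that at the transition state of the substituted carbon at unsubstituted carbon path, 0.98. What about the ring products, with the side chain at its two addresses? The reaction energy in electronic energy between the separate, relaxed molecules of the two sides at ωB97M-V/def2-TZVP//B3LYP-D3(BJ)/def2-SVP in the gas phase on the substituted carbon at substituted carbon path, -97.1 kcal/mol, and that on the substituted carbon at unsubstituted carbon path, -97.6 kcal/mol, are about the same. For the method that built the geometries, the barrier in electronic energy above the separated molecules at B3LYP-D3(BJ)/def2-SVP in the gas phase on the substituted carbon at substituted carbon path, 2.4 kcal/mol, is lower than that on the substituted carbon at unsubstituted carbon path, 4.5 kcal/mol.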